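Let us start at the board with what sits where. Here is the step as drawn: `O=[C:5]=[C:6](Cl)Cl.CCOC(=O)[C:8]#[CH:9]>>CCOC(=O)[C:8]1=[CH:9][C:5](=O)[C:6]1(Cl)Cl`. On the left, C5 carries the oxygen and is doubly bonded to C6, and C6 carries two chlorines. In the other molecule, C8 carries the ester group and is triply bonded to C9, and C9 carries the hydrogen. Two bonds form, C6-C8 and C5-C9. C6-C5 drops to a single bond, and C9-C8, triple on the left, is double on the right. The product holds a four-membered ring.

The step drawn here, read from left to right, is a [2+2] cycloaddition of a ketene with an alkyne to a cyclobutenone.

So we have three things to ask. How high is the climb to the saddle point, and from what zero do we count it? Does that number stay put when we keep the geometries and change the level? And where does the step end?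

Before any energy, we fix our terms: here the level is ωB97M-V/def2-TZVP//B3LYP-D3(BJ)/def2-SVP in the gas phase, energies are told in electronic energy and a barrier is measured from the separated molecules, save where something else is named. For the climb, the calculation finds a 21.7 kcal/mol barrier in electronic energy above the separated molecules at ωB97M-V/def2-TZVP//B3LYP-D3(BJ)/def2-SVP in the gas phase. The two partners also form a complex at the reactant end of the path, and that minimum is a starting point of its own. Counted from there, the same saddle point carries a 26.3 kcal/mol barrier in electronic energy above the complex of the two partners at ωB97M-V/def2-TZVP//B3LYP-D3(BJ)/def2-SVP in the gas phase.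

Now let us move to the level on which the geometries were optimised and ask how far apart the two zeros lie there. Counted from the complex of the two partners the barrier in electronic energy at B3LYP-D3(BJ)/def2-SVP in the gas phase is 7.7 kcal/mol higher than counted from the separated molecules. The depth of the complex is no sharp number here: in a double-zeta basis close partners borrow each other's basis functions, and that lowers both the complex and the transition state by a few kcal/mol against the separated molecules.

Next we leave every structure where it is and ask what each level makes of the climb. With the saddle point and the minima on both sides kept as optimised at B3LYP-D3(BJ)/def2-SVP, the barrier in electronic energy above the separated molecules in the gas phase comes to 13.3 kcal/mol at B3LYP-D3(BJ)/def2-SVP, 19.3 kcal/mol at B3LYP/6-31G(d), 12.2 kcal/mol at B3LYP-D3(BJ)/6-31G(d), 13.7 kcal/mol at PBE0-D3(BJ)/def2-TZVP and 21.7 kcal/mol at ωB97M-V/def2-TZVP. We can now set these against the geometry's own level, one at a time. In electronic energy in the gas phase, the change from B3LYP-D3(BJ)/def2-SVP to B3LYP/6-31G(d)//B3LYP-D3(BJ)/def2-SVP raises the barrier, counted from the separated molecules, by 6.0 kcal/mol. Next, in electronic energy in the gas phase, the change from B3LYP-D3(BJ)/def2-SVP to B3LYP-D3(BJ)/6-31G(d)//B3LYP-D3(BJ)/def2-SVP lowers the barrier, counted from the separated molecules, by 1.1 kcal/mol. Then, in electronic energy in the gas phase, the change from B3LYP-D3(BJ)/def2-SVP to PBE0-D3(BJ)/def2-TZVP//B3LYP-D3(BJ)/def2-SVP moves the barrier, counted from the separated molecules, by 0.4 kcal/mol: the two values count as about the same.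

That leaves the other end of the path, the closed ring. The step shows a reaction energy of -51.3 kcal/mol in electronic energy between the minima at the two ends of the path at B3LYP-D3(BJ)/def2-SVP in the gas phase. The step has a reaction energy of -52.2 kcal/mol in electronic energy between the minima at the two ends of the path at ωB97M-V/def2-TZVP//B3LYP-D3(BJ)/def2-SVP in the gas phase.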